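`O=CNC[CH:7]([OH:4])[CH:8]=[O:1]`

At the saddle point of this step the reacting atoms form a ring of six, C7, H7, C8, O1, H4 and O4, in the reaction `O=CNC[CH:7]([OH:4])[CH:8]=[O:1]>>O=CNC[C:7](=[O:4])[CH2:8][OH:1]`. A carbon-hydrogen bond forms, a hydrogen-oxygen bond forms, a carbon-hydrogen bond breaks, a hydrogen-oxygen bond breaks, a carbon-oxygen single bond becomes a double bond and a carbon-oxygen double bond becomes a single bond: this pattern the step shares with the other members of its class, steps that start from one molecule, all from two public data sets, all recomputed at one level. Membership goes by the changing bonds and by which of them share an atom, not by what else the molecule bears; the largest member has 10 non-hydrogen atoms. The starting molecule, `O=CNC[CH:7]([OH:4])[CH:8]=[O:1]`, is an aldehyde with a hydroxyl group on the carbon next to the carbonyl carbon. C8 is the aldehyde carbon: it carries one hydrogen of its own, the double bond to O1, and the single bond to C7. C7 carries H7, the hydroxyl oxygen O4 with its hydrogen H4, and a methylene group, which is bonded to the nitrogen of a formamide. As drawn, C7 bears four different groups. Both hydrogens of the ring start on the same side of the C7-C8 pair: H7 on C7 itself, H4 on the oxygen at C7. The C7-H7 bond breaks and the C8-H7 bond forms. The O4-H4 bond breaks and the O1-H4 bond forms. C7-O4 rises to a double bond, and C8-O1 drops to a single bond. The product, `O=CNC[C:7](=[O:4])[CH2:8][OH:1]`, is an isomer of the starting molecule and a ketone, with O4 as the carbonyl oxygen on C7. C8 is now a methylene carbon that bears the hydroxyl group of O1 and the former H4. Measured from the minimum at the reactant end of the path, the two barriers share one level, B3LYP-D3(BJ)/def2-SVP, which also gave geometries and harmonic frequencies; the gas counts as ideal, 1 atm, 298.15 K; in this class one molecule passes through the saddle point. The Gibbs free energy of activation is the electronic barrier plus the changes in zero-point energy and thermal enthalpy, plus the entropy term, which is minus the temperature times the change in entropy. This step's barrier: 40.9 kcal/mol in electronic energy, 37.8 kcal/mol in free energy; the correction is -3.1 kcal/mol. -3.2 kcal/mol is the median correction over 76 of the class's steps, and -4.3 kcal/mol to -2.5 kcal/mol holds four in five of them; the step told here lies inside that range. On a further step of the class take 3.2 kcal/mol off the electronic barrier and keep a margin of 1.1 kcal/mol: that held in at least four of five counted steps. Applied here the rule yields 37.7 kcal/mol, the calculation 37.8 kcal/mol; that leaves 0.1 kcal/mol, which is inside the margin.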